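`CC(=O)c1ccc([C:6](=[CH2:7])/[CH:3]=[CH:1]\[CH3:9])cc1`

Let us begin with what sits where on the board. C6 carries an aryl ring with an acetyl group at its para position, and C6 is double-bonded to the methylene carbon C7. C6 is also joined to C3, C3 is double-bonded to C1, and C1 carries the methyl carbon C9. The whole step reads `CC(=O)c1ccc([C:6](=[CH2:7])/[CH:3]=[CH:1]\[CH3:9])cc1>>CC(=O)c1ccc(/[C:6]([CH3:7])=[CH:3]/[CH:1]=[CH2:9])cc1`.

The step drawn here, read from left to right, is a [1,5]-sigmatropic hydrogen shift.

From the two drawings we can name the changes. H9 leaves C9 and arrives on C7, so H9-C7 forms and H9-C9 breaks. C9-C1 and C3-C6 each rise to a double bond, while C1-C3 and C6-C7 each drop to a single bond.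

What would one expect from the structures alone? The forecaster assumed a concerted shift with little charge separation. It reasoned that the aryl group on C6 would act mostly as a spectator. It also reasoned that the para acetyl group would be too remote to matter. One would then expect a barrier like that of a parent pentadiene shift. For the two ends, the forecaster reasoned that the product would trade the cis alkene and the methylene end for a trisubstituted alkene. It expected the aryl conjugation to stay and the product to be the more stable side.

Now for the climb itself. Here the level is ωB97M-V/def2-TZVP//B3LYP-D3(BJ)/def2-SVP in the gas phase, energies are told in electronic energy and a barrier is measured from the reactant at its lowest located minimum, save where something else is named. For the saddle point the calculation gives a 36.8 kcal/mol barrier above the reactant at its lowest located minimum, in electronic energy at ωB97M-V/def2-TZVP//B3LYP-D3(BJ)/def2-SVP in the gas phase. On this height, the blind forecast of 34.0 kcal/mol for the barrier in electronic energy above the reactant at its lowest located minimum at ωB97M-V/def2-TZVP//B3LYP-D3(BJ)/def2-SVP in the gas phase came out 2.8 kcal/mol too low.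

Let us walk through the kinds of energy, one at a time. Our next entry is a 34.2 kcal/mol barrier above the reactant at its lowest located minimum, in electronic energy with zero-point energy at ωB97M-V/def2-TZVP//B3LYP-D3(BJ)/def2-SVP in the gas phase. Then comes a 33.5 kcal/mol barrier above the reactant at its lowest located minimum, in enthalpy at ωB97M-V/def2-TZVP//B3LYP-D3(BJ)/def2-SVP in the gas phase.

The free energy of activation is the Gibbs energy of the saddle point minus that of the reactant, at a stated temperature and standard state.

Here we find a 35.2 kcal/mol barrier above the reactant at its lowest located minimum, in free energy (harmonic, 1 atm) at ωB97M-V/def2-TZVP//B3LYP-D3(BJ)/def2-SVP in the gas phase. The treatment of low modes gives a 35.0 kcal/mol barrier above the reactant at its lowest located minimum, in free energy (low modes after Grimme, 1 atm) at ωB97M-V/def2-TZVP//B3LYP-D3(BJ)/def2-SVP in the gas phase. Turning to the standard state, we write down a 35.2 kcal/mol barrier above the reactant at its lowest located minimum, in free energy (harmonic, 1 M) at ωB97M-V/def2-TZVP//B3LYP-D3(BJ)/def2-SVP in the gas phase. Its partner is a 35.0 kcal/mol barrier above the reactant at its lowest located minimum, in free energy (low modes after Grimme, 1 M) at ωB97M-V/def2-TZVP//B3LYP-D3(BJ)/def2-SVP in the gas phase.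

Next we keep the geometries and change the method. On the geometries optimised at B3LYP-D3(BJ)/def2-SVP, the saddle point's and those of the minima on both sides, the barrier in electronic energy above the reactant at its lowest located minimum in the gas phase comes to 32.6 kcal/mol at B3LYP-D3(BJ)/def2-SVP, 36.0 kcal/mol at M06-2X/6-31G(d), 36.4 kcal/mol at ωB97X-D/def2-TZVP and 36.8 kcal/mol at ωB97M-V/def2-TZVP. Let us take two of these as steps from the geometry's own level. Set against B3LYP-D3(BJ)/def2-SVP, M06-2X/6-31G(d)//B3LYP-D3(BJ)/def2-SVP raises the barrier, counted from the reactant at its lowest located minimum, by 3.4 kcal/mol; both barriers are in electronic energy in the gas phase. Set against B3LYP-D3(BJ)/def2-SVP, ωB97X-D/def2-TZVP//B3LYP-D3(BJ)/def2-SVP raises the barrier, counted from the reactant at its lowest located minimum, by 3.8 kcal/mol; both barriers are in electronic energy in the gas phase.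

Last, we surround the molecule with a continuum. The barrier, counted from the reactant at its lowest located minimum, moves by 0.3 kcal/mol on the way from the gas phase into a conductor-like polarizable continuum model of acetonitrile, at B3LYP-D3(BJ)/def2-SVP, in electronic energy: the two values count as about the same. Staying with this solvent, the barrier, counted from the reactant at its lowest located minimum, moves by 0.8 kcal/mol on the way from the gas phase into the SMD (solvation model based on density) continuum model of acetonitrile, at B3LYP-D3(BJ)/def2-SVP, in electronic energy: the two values count as about the same. We then switch solvent. The barrier, counted from the reactant at its lowest located minimum, moves by 0.2 kcal/mol on the way from the gas phase into a conductor-like polarizable continuum model of toluene, at B3LYP-D3(BJ)/def2-SVP, in electronic energy: the two values count as about the same. Likewise, the barrier, counted from the reactant at its lowest located minimum, moves by 0.6 kcal/mol on the way from the gas phase into the SMD (solvation model based on density) continuum model of toluene, at B3LYP-D3(BJ)/def2-SVP, in electronic energy: the two values count as about the same.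

Where does the step lead? We find a 0.9 kcal/mol reaction energy between the minima at the two ends of the path, in electronic energy at ωB97M-V/def2-TZVP//B3LYP-D3(BJ)/def2-SVP in the gas phase. The geometry's own method has a 0.0 kcal/mol reaction energy between the minima at the two ends of the path, in electronic energy at B3LYP-D3(BJ)/def2-SVP in the gas phase. We also note a -2.1 kcal/mol reaction energy between the reactant and the product, each at its lowest located minimum, in electronic energy at ωB97M-V/def2-TZVP//B3LYP-D3(BJ)/def2-SVP in the gas phase. The blind forecast of -3.0 kcal/mol for the reaction energy in electronic energy between the reactant and the product, each at its lowest located minimum at ωB97M-V/def2-TZVP//B3LYP-D3(BJ)/def2-SVP in the gas phase came out 0.9 kcal/mol too low, which counts as a hit.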